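`[N-:2]=[N+:1]=[O:9].CC(C)C[CH:8]=[CH2:7]>>CC(C)C[C@@H:8]1[N:2]=[N:1][O:9][CH2:7]1`

`[N-:2]=[N+:1]=[O:9].C1CC1[CH:8]=[CH2:7]>>C1CC1[C@@H:8]1[N:2]=[N:1][O:9][CH2:7]1`

The two reactions shown share their class: either one, taken from left to right as drawn, is a 1,3-dipolar cycloaddition of nitrous oxide to an alkene.

Both the isobutyl member and the cyclopropyl member have nitrous oxide on the left-hand side, with N1 in the centre between N2 and O9, and an alkene whose double bond joins the terminal methylene carbon C7 to C8. On the right-hand side of each stands one molecule, a ring of five atoms running C7, C8, N2, N1, O9. The right-hand side has two bonds that the left-hand side lacks: O9-C7 and N2-C8 form. C7-C8 drops to a single bond, O9-N1 drops to a single bond, and the formal charges on N2 and N1 are gone. The changed group is the substituent on C8: isobutyl in the isobutyl member, cyclopropyl in the cyclopropyl member. On the left-hand side it sits on the alkene carbon C8, on the right-hand side on the ring carbon C8, in each case directly on an atom whose bonds change.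

Either member's reaction energy is a difference between the separate, relaxed molecules of the two sides: right-hand side less left-hand side; the structures of reactants and products were optimised once, in the gas phase, and both media use them; the reaction energies compared are electronic ones, from the single level B3LYP-D3(BJ)/def2-SVP; lower means further towards the negative; at 1.0 kcal/mol or less apart, two reaction energies are too close to call. The isobutyl member's reaction energy in the gas phase amounts to -7.7 kcal/mol, the cyclopropyl member's to -6.8 kcal/mol: too close to call, the difference being 0.9 kcal/mol. In a conductor-like polarizable continuum model of toluene the isobutyl member shows a reaction energy of -9.4 kcal/mol, the cyclopropyl member one of -7.8 kcal/mol; the difference comes to 1.6 kcal/mol, and the lower value belongs to the isobutyl member. Run the cyclopropyl member's reaction forwards and the isobutyl member's backwards, on paper: the energy of that exchange is the cyclopropyl member's reaction energy less the isobutyl member's. Between the gas phase and the conductor-like model of toluene the shifts in reaction energy are -1.7 kcal/mol for the isobutyl member, -1.0 kcal/mol for the cyclopropyl member; the difference between the two changes by 0.7 kcal/mol, from +0.9 kcal/mol to +1.6 kcal/mol. For this class the count runs over 104 pairs, which draw on 119 reactions: the median shift of a reaction energy is 0.9 kcal/mol in size, the median change of a difference 0.3 kcal/mol; eight in ten differences change by 0.6 kcal/mol or less; a lower member can be named in the gas phase in 76 pairs: in the conductor-like model of toluene the same member is lower in 68, the other in none, and the call is too close in 8; this pair is one of the pairs counted for the class. If a further pair from the class is to be judged, take the difference as it stands in the gas phase and use that value in the conductor-like model of toluene: eight pairs out of ten stay within 0.6 kcal/mol; in 68 of the 76 ranked pairs the lower member stays the same; for a single reaction energy the median shift is 0.9 kcal/mol: at least twice a difference's 0.3 kcal/mol; whether the continuum model is right in itself, these counts do not say. Carried over unchanged, this pair's difference would be off by 0.7 kcal/mol, outside the 0.6 kcal/mol allowed; the call is too close in the gas phase; in the conductor-like model of toluene the lower reaction energy belongs to the isobutyl member.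

How often such an estimate holds was counted on some computed cases of the class; for further cases it may hold less often.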